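The bonds to be made and broken in `Fc1cccc([C:4](=[O:5])[CH2:7][B:8]2OCCCO2)c1>>Fc1cccc([C:4]([O:5][B:8]2OCCCO2)=[CH2:7])c1` are B8-O5, which forms, and B8-C7, which breaks. As drawn, from left to right, this step is a 1,3-shift of boron from carbon to oxygen in an alpha-boryl ketone.

On the left stands a ketone. C4 is its carbonyl carbon, doubly bonded to O5 and singly bonded to an aryl ring and to the methylene carbon C7. The aryl ring is a benzene ring with one fluorine, placed meta to the ring carbon that bears C4. C7 carries two hydrogens, and its remaining bond goes to B8. B8 has three neighbours: C7 and two oxygens of a cyclic boron ester. Counted round, that ring has six members, with a chain of three methylene carbons between its two oxygens.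

On the right stands the enol form of that ketone, with boron on its oxygen. C7-C4 is drawn as a single bond on the left and as a double bond on the right; C4-O5 is drawn as a double bond on the left and as a single bond on the right. C7 is a methylene end on the right, bearing its two hydrogens and doubly bonded to C4. O5 has one neighbour on the left, C4, and two on the right, C4 and B8. The three neighbours of B8 on the right are all oxygens: O5 and the two of its ring. Both molecules are neutral isomers as drawn.

One set of geometries, optimised at B3LYP-D3(BJ)/def2-SVP, serves both levels; the comparison is of electronic energies in the gas phase; a reaction energy is the difference between the reactant and the product, each at its lowest located minimum. For this step the calculation gives a reaction energy of -13.0 kcal/mol at M06-2X/def2-TZVP and of -9.4 kcal/mol at ωB97M-V/def2-TZVP; that is a shift of +3.6 kcal/mol. Among the 88 steps counted for this class, the same change of level shifts the reaction energy by +3.2 kcal/mol in the median, by +2.5 kcal/mol to +3.7 kcal/mol in eight of ten; this step is among those counted and lies inside that span. As to a further step of the class, its reaction energy at M06-2X/def2-TZVP plus 3.2 kcal/mol stands for the one at ωB97M-V/def2-TZVP, with a margin of 0.7 kcal/mol, that span's farthest reach from its median; that margin is on the change of level alone. For this step the rule yields -13.0 kcal/mol plus 3.2 kcal/mol, that is -9.8 kcal/mol; at ωB97M-V/def2-TZVP the calculation gives -9.4 kcal/mol, 0.4 kcal/mol away, inside the margin; without the median shift the two values lie 3.6 kcal/mol apart.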